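`C[C:3]#[N+:2][O-:7].FC(F)(F)[N:8]=[CH2:5]>>C[C:3]1=[N:2][O:7][CH2:5][N:8]1C(F)(F)F`

`Cl[C:3]#[N+:2][O-:7].FC(F)(F)[N:8]=[CH2:5]>>FC(F)(F)[N:8]1[C:3](Cl)=[N:2][O:7][CH2:5]1`

The pair shown is made of two reactions of a single class: from left to right as drawn, a 1,3-dipolar cycloaddition of a nitrile oxide to an imine each time.

The methyl member and the chloro member start from the same imine, `[CH2:5]=[N:8]C(F)(F)F`: a methylene carbon, C5, double-bonded to N8, with a trifluoromethyl group on N8. Each also starts from a nitrile oxide, a chain of three atoms, C3, N2 and O7, with a triple bond between C3 and N2, a formal positive charge on N2 and a formal negative charge on O7. So two separate molecules stand on the left-hand side of each reaction. On the right-hand side stands one molecule, a ring of five atoms running C3, N2, O7, C5, N8 and back to C3. The ring has two bonds that the left-hand side lacks: C3-N8 and O7-C5 are new. Nothing is cut apart, but C3-N2 drops to a double bond and N8-C5 drops to a single bond. The formal charges on N2 and O7 are gone. The one group that is changed sits on C3, itself an atom whose bonds change, on both sides: a methyl group in the methyl member, a chlorine atom in the chloro member. On the left-hand side C3 is the end carbon of the nitrile oxide; on the right-hand side it is the ring carbon between N2 and N8.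

Which member has the lower, that is the more negative, reaction energy is said only for differences above 1.0 kcal/mol; neither the kind of energy nor the medium changes: each number is an electronic reaction energy in the gas phase; for both members the reaction energy is taken between the separate, relaxed molecules of the two sides, right-hand side less left-hand side; at neither level is a structure relaxed again: reactants and products stand as optimised at B3LYP-D3(BJ)/def2-SVP.

The reaction energies at M06-2X/def2-TZVP are -43.0 kcal/mol (the methyl member) and -48.5 kcal/mol (the chloro member); the chloro member's reaction energy is the lower of the two, by 5.5 kcal/mol.

For the reaction energy at ωB97M-V/def2-TZVP the calculation returns -45.3 kcal/mol for the methyl member and -51.2 kcal/mol for the chloro member; the chloro member's reaction energy is the lower of the two, by 5.9 kcal/mol.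

The difference, the chloro member's reaction energy less the methyl member's, is what a formal exchange would cost or give: the chloro member's reaction forwards together with the methyl member's backwards.

From M06-2X/def2-TZVP to ωB97M-V/def2-TZVP, -2.3 kcal/mol is the shift of the methyl member's reaction energy and -2.7 kcal/mol that of the chloro member's; the difference between the two changes by 0.4 kcal/mol, from -5.5 kcal/mol to -5.9 kcal/mol.

The count for this class covers 79 pairs built from 66 reactions: by size, reaction energies shift by 2.7 kcal/mol in the median and differences change by 0.9 kcal/mol; eight in ten differences change by no more than 1.3 kcal/mol; 64 pairs can be ranked at M06-2X/def2-TZVP, and at ωB97M-V/def2-TZVP the ranking is unchanged in 57, reversed in none and lost, as too close, in 7; this pair was itself counted.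

Looking ahead to the next pair of this class, carry the difference at M06-2X/def2-TZVP over unchanged; eight times out of ten the difference at ωB97M-V/def2-TZVP lies within 1.3 kcal/mol of that; the lower member stays the lower in 57 of 64 pairs that can be ranked; one reaction energy alone shifts by 2.7 kcal/mol in the median, at least double the 0.9 kcal/mol of a difference; agreement between the two settings is counted; the accuracy of either level is a separate matter.

Carried over unchanged, this pair's difference would be off by 0.4 kcal/mol, within the 1.3 kcal/mol allowed; the ranking is the same both times: the chloro member lies lower at M06-2X/def2-TZVP and at ωB97M-V/def2-TZVP.

How often such an estimate holds was counted on some computed cases of the class; for further cases it may hold less often.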